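`[H]/[C-:1]=C(\O)[N+:3](=C)[CH:4]=C`

Bonds to make and break, by label: C1-C4 forms and C4-N3 breaks, in `[H]/[C-:1]=C(\O)[N+:3](=C)[CH:4]=C>>C=[CH:4]/[CH:1]=C(/O)[N:3]=C`. The class of this step gathers steps that start from one molecule, drawn from a public data set and recomputed at one level, in each of which, as here, a carbon-carbon bond forms and a carbon-nitrogen bond breaks. The class takes in which changing bonds share an atom and leaves out all else in a structure; in size the members go up to 10 non-hydrogen atoms.

The reactant is one neutral molecule carrying two formal charges, minus on C1 and plus on N3. C1 is a vinylic carbon with one hydrogen, joined by a double bond to an unlabelled carbon. That unlabelled carbon holds a hydroxyl group and a single bond to N3. N3 has three neighbours: this carbon, a methylene carbon bound by a double bond, and C4. C4 is the inner carbon of a vinyl group, with one hydrogen of its own and a double bond to a terminal methylene. Read along the chain, C1, the hydroxyl-bearing carbon and N3 are three atoms in a row, and C4 is bonded to the end of that row at N3. The two changing bonds share C4. The product carries no formal charges. C1 now bears C4 beside its hydrogen, and the new C1-C4 bond links the two carbon-carbon double bonds into a diene. With C4-N3 lost, N3 has two neighbours, and C4 bears C1 in its place.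

One level throughout, B3LYP-D3(BJ)/def2-SVP, geometries and harmonic frequencies included; 298.15 K, an ideal gas at 1 atm; in this class one molecule passes through the saddle point; each barrier is taken from the minimum at the reactant end of the path. Zero-point energy, thermal enthalpy and entropy all change on the way up; the first two changes, and minus the temperature times the third, make the electronic barrier a free energy of activation. This step's barrier goes from 17.3 kcal/mol in electronic energy to 16.3 kcal/mol in free energy: by -1.0 kcal/mol. -1.6 kcal/mol is the median correction over 135 of the class's steps, and -3.1 kcal/mol to -0.2 kcal/mol holds four in five of them; the step told here lies inside that range. An estimate for a further step of the class: its electronic barrier with 1.6 kcal/mol taken off, give or take 1.5 kcal/mol; at least four counted steps in five bear that out. What the median correction gives here, 15.7 kcal/mol, misses the computed 16.3 kcal/mol by 0.6 kcal/mol: inside the margin.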